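In `N#CC[N:1]=[N+:4]=[N-:8].CC/[CH:5]=[CH:6]/C=O>>CC[C@@H:5]1[N:1](CC#N)[N:4]=[N:8][C@H:6]1C=O` the groups on the reacting atoms can be read off directly: N1 of the azide bears a cyanomethyl group, C5 of the alkene bears an ethyl group, and C6 bears a formyl group. The azide is a chain of three nitrogen atoms, N1, N4 and N8, with a formal positive charge on the central N4 and a formal negative charge on the terminal N8; its cyano group is attached to N1 through a methylene carbon. The second molecule is an aldehyde with a carbon-carbon double bond between C5 and C6, drawn E, and each of these two carbons carries one hydrogen. The two terminal nitrogen atoms of the azide add across that double bond: N1-C5 forms at the ethyl-bearing carbon and N8-C6 forms at the formyl-bearing carbon, while C5-C6 drops to a single bond and N1-N4 drops to a single bond. The new ring has five atoms and carries no formal charges, and N1 now bears the cyanomethyl group and two ring bonds.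

Of this reaction's class 48 reactions are computed by us and summarised on a card (the numbers of one class's reactions, counted together); each is, as drawn, a 1,3-dipolar cycloaddition of an azide to an alkene; these reactions all pair an azide with an (E)-1,2-disubstituted alkene. Energies are electronic energies at ωB97M-V/def2-TZVP//B3LYP-D3(BJ)/def2-SVP in the gas phase; a barrier counts from the separated molecules. Eight of ten barriers of the card lie between 12.6 kcal/mol and 20.8 kcal/mol; the median is 16.8 kcal/mol. Estimating each member by the median of all the others gives a mean absolute error of 2.6 kcal/mol, and 46% of the members come out within two kcal/mol. For this reaction, left out of the count, the card says 16.8 kcal/mol. For this reaction the calculation gives a barrier of 17.6 kcal/mol. Among the card's barriers this one lies inside the span that holds eight of ten. The estimate is 0.8 kcal/mol too low; this miss is smaller than the card's mean error, 2.6 kcal/mol. At the saddle point, eight of ten of the card's reactions show N1-C5 at 2.03 Å to 2.16 Å; estimate 2.08 Å, calculation 2.09 Å; eight of ten of the card's reactions show N8-C6 at 2.05 Å to 2.26 Å; estimate 2.14 Å, calculation 2.25 Å. Of the two forming bonds, estimate and calculation have the same one as the longer: N8-C6.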